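The molecule at the reactant end of the path, before any bond has started to change, is `CC(=O)O[C@@H]1CC=N1`, a four-membered ring of three carbons and one nitrogen that carries an acetoxy group. The step as drawn, with its reacting atoms labelled, is `CC(=O)O[C@@H:7]1[CH2:8][CH:4]=[N:9]1>>CC(=O)O/[CH:7]=[N:9]\[CH:4]=[CH2:8]`. As drawn, from left to right, this step is a four-electron ring opening of a 1-azetine. In the labelled reactant the ring runs from C7 to C8, on to C4, on to N9 and back to C7. C7 is a stereocentre as drawn: it holds the ring neighbours N9 and C8, one hydrogen and the oxygen of the acetoxy group. That oxygen carries an acetyl group, made up of a carbonyl carbon and a methyl group. C8 is a methylene carbon between C7 and C4, with two hydrogens and no other substituent. C4 holds one hydrogen and is joined to N9 by the double bond of the ring. N9 bears no group of its own and is bonded to C4 and C7 alone. The acetoxy group stands directly on one end of the bond that breaks, and N9 stands next to that same carbon; the other end of that bond, C8, bears hydrogens alone. Reading across the arrow, C8-C7 breaks and the ring opens to a chain, `[CH2:8]=[CH:4]/[N:9]=[CH:7]\OC(C)=O`, an isomer of the reactant. C8-C4 rises to a double bond, and C8 becomes the methylene end of a vinyl group on N9. N9-C7 rises to a double bond. C4-N9 drops to a single bond. All four bonds of the ring take part in the change: one breaks, two rise in order and one drops in order. In the product the chain runs from C8 through C4 and N9 to C7. Every hydrogen stays on the carbon that held it, and the acetoxy group stays on C7. C7 now has three neighbours, N9, the oxygen and one hydrogen, and the stereocentre of the reactant is gone. A bond's progress is the share made of its change in Wiberg bond order from end to end of the path; the energies, electronic, in the gas phase, at B3LYP-D3(BJ)/def2-SVP, count from the minimum at the reactant end of the path. The step has a barrier of 39.4 kcal/mol and a reaction energy of -11.2 kcal/mol. The saddle point in numbers: C8-C7 2.14 Å (bond order 0.54). The breaking bond has come 48% of its way at the saddle point; the 284 steps of its class computed alike show a median of 46%, eight of ten between 44% and 50%: this step lies inside that span. Of these steps the half with a reaction energy of -6.2 kcal/mol or under has its saddle points at a median of 45%, the other half at 47%: in this class the bonds have come less far at the saddle points of the more downhill steps; this step is of the more downhill half. Three classes, computed alike and ordered by their median reaction energies, each with that median and, behind it, the median of how far the bonds have come at its saddle points: an allylboration of an aldehyde, 67 steps: -36.4 kcal/mol, 38%; a 1,3-dipolar cycloaddition of an azide to an alkene, 434 steps: -21.0 kcal/mol, 35%; this step's class, 284 steps: -6.2 kcal/mol, 46%. Within 4 points of the median of this step's class: there lie eight of ten or more of its steps, and so much a next step of the class has to allow for; less far the more downhill that next step is.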